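`O=[C:6]=[CH:3]Br.FC(F)[CH:7]=[O:4]>>O=[C:6]1[C@H:3](Br)[C@H:7](C(F)F)[O:4]1`

`O=[C:6]=[CH:3]Br.COC(OC)[CH:7]=[O:4]>>COC(OC)[C@@H:7]1[C@H:3](Br)[C:6](=O)[O:4]1`

Read from left to right, both reactions drawn here are of one class: each is a [2+2] cycloaddition of a ketene with a carbonyl compound to a beta-lactone.

One group separates the two drawings, and it sits on the aldehyde: the difluoromethyl member has a difluoromethyl group on C7, and the dimethoxymethyl member has a dimethoxymethyl group there, a single carbon bearing two methoxy groups. The ketene partner is bromoketene in both members, with C6 as its central carbon, an oxygen on C6, and bromine and one hydrogen on C3. The aldehyde brings C7, its carbonyl carbon, which carries one hydrogen, and O4, its carbonyl oxygen. In both members two bonds form: C3-C7 joins the bromine-bearing carbon of the ketene to the aldehyde carbon, and C6-O4 joins the central carbon of the ketene to the aldehyde oxygen. No bond breaks outright; C3-C6 drops to a single bond and C7-O4 drops to a single bond, while the outer oxygen on C6 stays double-bonded. C7 is one end of the new C3-C7 bond, so the changed group stands directly on a reacting atom. Each product is a four-membered ring of C3, C6, O4 and C7, with bromine on C3, the varied group on C7 and a carbonyl at C6.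

Both members' barriers are counted from the separated molecules; a gap is called only where it is larger than 1.0 kcal/mol; the geometries come from B3LYP-D3(BJ)/def2-SVP for both levels; every barrier below is an electronic energy in the gas phase. The barriers at B3LYP/def2-SVP are 19.9 kcal/mol for the difluoromethyl member and 22.3 kcal/mol for the dimethoxymethyl member; the difluoromethyl member's is the lower by 2.4 kcal/mol. At B3LYP-D3(BJ)/def2-SVP the calculation gives 14.5 kcal/mol for the difluoromethyl member and 15.5 kcal/mol for the dimethoxymethyl member, a gap of 1.0 kcal/mol: too close to call. Set against B3LYP/def2-SVP, B3LYP-D3(BJ)/def2-SVP moves the difluoromethyl member's barrier by -5.4 kcal/mol and the dimethoxymethyl member's by -6.8 kcal/mol; the gap between the two, counted as the dimethoxymethyl member's barrier less the difluoromethyl member's, changes from +2.4 kcal/mol to +1.0 kcal/mol, by 1.4 kcal/mol. Among 461 counted pairs that 357 reactions of the class form, a gap moves by 0.7 kcal/mol in the median where a barrier moves by 5.6 kcal/mol (sizes alone), and by 1.4 kcal/mol or less in eight pairs of ten; where the gap is called at B3LYP/def2-SVP, in 356 pairs, the order holds at B3LYP-D3(BJ)/def2-SVP in 318, turns in 1 and is too close to call in 37; this pair is one of those counted. With a further pair of the class in view, the gap at B3LYP-D3(BJ)/def2-SVP is estimated as the gap at B3LYP/def2-SVP, plus or minus 1.4 kcal/mol in eight cases of ten; a single barrier is another matter: its median move, 5.6 kcal/mol, is at least twice the gap's, 0.7 kcal/mol; none of these numbers says how accurate either level is. Worked on this pair: a move of 1.4 kcal/mol, within the allowance of 1.4 kcal/mol; the order of the two is called at B3LYP/def2-SVP and too close to call at B3LYP-D3(BJ)/def2-SVP.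

How often such an estimate holds was counted on some computed cases of the class; for further cases it may hold less often.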